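Notes to self on the four-ring closure between `N=[C:7]=[CH2:8]` and `N=[C:5]=[O:1]`, giving `[H]/N=[C:7]1\[O:1]/[C:5](=N/[H])[CH2:8]1`.

Start with what sits where. C8 is a methylene end, joined by a double bond to C7. C7 carries a second double bond to an imine nitrogen with one hydrogen. In the other partner C5 is the middle carbon, held between O1 and another nitrogen with one hydrogen. Both molecules are cumulenes with no further groups. Two new bonds are needed: C8-C5 forms and C7-O1 forms. In the drawn product C8-C7 drops to a single bond and C5-O1 drops to a single bond. The ring has four atoms, C8, C5, O1 and C7, and both imine groups stay outside it.

What would one expect from the drawing alone? The forecaster reasoned that the nitrogen lone pair pushes electron density onto C8, so that C8 should be the nucleophilic end. It thought C5 to be strongly electrophilic, being flanked by nitrogen and oxygen. C8 was therefore expected to attack C5 before O1 swings onto C7. The forecaster pictured the oxygen closure as coming mainly beyond the saddle point, so the path should run in two stages. It judged that the transition state should be central, with one bond at intermediate extension and the other still long. For the barrier the forecaster assumed that two neutral cumulenes would cost less than a thermal ring closure of simple alkenes, and it guessed accordingly.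

Conventions before any number: bond orders are Wiberg bond orders in the IAO basis, and the level is B3LYP-D3(BJ)/def2-SVP in the gas phase and the energies are given in electronic energy, unless something else is named; a barrier is counted from the complex of the two partners.

Now walk the path from the reactant end. The place to stop is the top, looking at both new contacts across the ring: 46% into the stretch of the path in which the bonds change, the electronic energy at B3LYP-D3(BJ)/def2-SVP in the gas phase stands at 40.0 kcal/mol above the complex of the two partners; C8-C5 is 1.73 Å long (bond order 0.65), C7-O1 is 2.22 Å long (0.15). On the position of that point: the blind forecast that the transition state would be central holds: judged by how far the bond changes have come, the transition state is central. The climb comes out as a 40.0 kcal/mol barrier in electronic energy above the complex of the two partners at B3LYP-D3(BJ)/def2-SVP in the gas phase. A single-point check on the same geometry gives a 39.0 kcal/mol barrier in electronic energy above the complex of the two partners at ωB97M-V/def2-TZVP//B3LYP-D3(BJ)/def2-SVP in the gas phase. On the height: the blind forecast of 24.0 kcal/mol for the barrier in electronic energy above the complex of the two partners at B3LYP-D3(BJ)/def2-SVP in the gas phase came out 16.0 kcal/mol too low.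

Next thing to watch is the oxygen end of the ring, beyond the top. There the calculation finds this: 73% into the stretch of the path in which the bonds change, the electronic energy at B3LYP-D3(BJ)/def2-SVP in the gas phase stands at 25.6 kcal/mol above the complex of the two partners; C8-C5 is 1.55 Å long (bond order 0.91), C7-O1 is 1.88 Å long (0.58).

Do the two bonds go one by one? On the sequence: the blind forecast that C8-C5 would change before C7-O1 along the path holds: along the path C8-C5 changes before C7-O1. On the shape of the path: the forecast that the path would run in two stages does not hold: the path has a single stage.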